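In `CC(C)C[C:1]#[N+:4][S-:6].FC(F)(F)[C:8]#[CH:9]>>CC(C)C[c:1]1[n:4][s:6][c:8](C(F)(F)F)[cH:9]1`, an isobutyl group stands on C1 through its methylene end, a trifluoromethyl group stands on C8, and a hydrogen stands on C9. As drawn, from left to right, this step is a 1,3-dipolar cycloaddition of a nitrile sulfide to an alkyne. The nitrile sulfide `CC(C)C[C:1]#[N+:4][S-:6]` is a three-atom unit of C1, N4 and S6, with a triple bond between C1 and N4, a formal positive charge on N4 and a formal negative charge on S6. The alkyne `[CH:9]#[C:8]C(F)(F)F` is terminal, and its triple bond joins C8 and C9. On the other side stands one neutral molecule, `CC(C)C[c:1]1[cH:9][c:8](C(F)(F)F)[s:6][n:4]1`, an isothiazole with a five-membered ring of three carbons, one nitrogen and one sulfur. Two bonds form: C1-C9 joins the carbon end of the three-atom unit to the hydrogen-bearing alkyne carbon, and S6-C8 joins its sulfur end to the carbon that carries the trifluoromethyl group. No bond breaks. C1-N4, triple on the left, is double in a Kekulé drawing of the ring, and C9-C8, also triple on the left, is double in that same drawing. The formal charges of N4 and S6 are absent on the product side. The class is one in which two molecules become one; a single level serves throughout, B3LYP-D3(BJ)/def2-SVP in the gas phase, for geometries and harmonic frequencies too; both reaction energies are taken between the separate, relaxed molecules of the two sides, the reactant side's energy being taken off the product side's; 298.15 K, every species an ideal gas at 1 atm. The electronic reaction energy of this step, -84.3 kcal/mol, becomes -69.2 kcal/mol in free energy: the correction amounts to +15.1 kcal/mol. The entropy term alone comes to +12.2 kcal/mol: the product is one molecule where two moved and turned freely, and that motion is now vibration; zero-point energy and thermal enthalpy make up the other +2.9 kcal/mol of the correction. Over all 22,021 computed steps in which two molecules become one, whatever their class, none larger than 28 non-hydrogen atoms, the middle one of the corrections is +18.1 kcal/mol; four in five stay between +16.1 kcal/mol and +19.7 kcal/mol; for a similar step of a class not counted here: add 18.1 kcal/mol to its electronic reaction energy; margin 2.0 kcal/mol. That count is mostly of cycloadditions, though, and a whole class of any kind can lie outside its margin, often at about 15 kcal/mol. Set apart as this class, 396 counted steps show a median correction of +17.4 kcal/mol, with +15.9 kcal/mol to +19.4 kcal/mol for four in five; the step told here stands under that range. The reaction energy in free energy of a further step of this class is estimated by its electronic reaction energy plus 17.4 kcal/mol, the margin being 2.0 kcal/mol (how far that range reaches from its median); it is the correction's spread that the margin measures: how accurate the reaction energy is at this level is another matter. Worked on this step, the rule by the count of molecules gives -66.2 kcal/mol; computed: -69.2 kcal/mol; 3.0 kcal/mol apart, outside the count's margin of 2.0 kcal/mol. The class's rule yields -84.3 kcal/mol plus 17.4 kcal/mol, that is -66.9 kcal/mol, and leaves 2.3 kcal/mol to the computed -69.2 kcal/mol: outside the class's margin of 2.0 kcal/mol; of the two the class's rule lands nearer.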